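`C/[N:9]=[C:4](\C(F)(F)F)[CH-:1][N+:5]#[C:3]C#N`

The open chain of the reactant can be read from end to end. N9 carries a methyl group and stands in a double bond to C4; C4 carries a trifluoromethyl group and is joined to C1, which bears one hydrogen and the formal negative charge; C1 is joined to N5, which bears the formal positive charge; and N5 stands in a triple bond to C3, which carries a cyano group. The reaction as drawn is `C/[N:9]=[C:4](\C(F)(F)F)[CH-:1][N+:5]#[C:3]C#N>>C[n:9]1[c:4](C(F)(F)F)[cH:1][n:5][c:3]1C#N`. As drawn, from left to right, this step is a ring closure of a C-imidoyl nitrile ylide to an imidazole. N9 and C3 are the atoms that meet: C3-N9 forms. In the same step C1-C4 gains double-bond character, C3-N5 drops from a triple to a double bond and C4-N9 drops to a single bond. The product holds a five-membered ring.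

How high is the saddle point on the way there? Does that height stay the same from one kind of energy to the next, and from which minimum is it counted?

For a first number, unless something else is named, barriers are counted from the reactant at its lowest located minimum and given in electronic energy, in the gas phase, at ωB97M-V/def2-TZVP//B3LYP-D3(BJ)/def2-SVP. On that footing the calculation finds a 1.1 kcal/mol barrier in electronic energy above the reactant at its lowest located minimum at ωB97M-V/def2-TZVP//B3LYP-D3(BJ)/def2-SVP in the gas phase. This bare electronic value is the first rung of a ladder of energy kinds. The second rung is a 1.0 kcal/mol barrier in electronic energy with zero-point energy above the reactant at its lowest located minimum at ωB97M-V/def2-TZVP//B3LYP-D3(BJ)/def2-SVP in the gas phase. The rung after that is a 0.5 kcal/mol barrier in enthalpy above the reactant at its lowest located minimum at ωB97M-V/def2-TZVP//B3LYP-D3(BJ)/def2-SVP in the gas phase. The free energy of activation is the difference in Gibbs free energy between the saddle point and the reactant. For this step the computed value is a 1.8 kcal/mol barrier in free energy (harmonic, 1 atm) above the reactant at its lowest located minimum at ωB97M-V/def2-TZVP//B3LYP-D3(BJ)/def2-SVP in the gas phase. At B3LYP-D3(BJ)/def2-SVP in the gas phase, free energy (harmonic, 1 atm) in place of electronic energy moves the barrier, counted from the reactant at its lowest located minimum, by 0.7 kcal/mol: the two values count as about the same. The treatment of the low modes is the next variable, and the calculation arrives at a 1.6 kcal/mol barrier in free energy (low modes after Grimme, 1 atm) above the reactant at its lowest located minimum at ωB97M-V/def2-TZVP//B3LYP-D3(BJ)/def2-SVP in the gas phase. The standard state is the last variable. In the harmonic treatment the step carries a 1.8 kcal/mol barrier in free energy (harmonic, 1 M) above the reactant at its lowest located minimum at ωB97M-V/def2-TZVP//B3LYP-D3(BJ)/def2-SVP in the gas phase. With the low modes treated as before, the step carries a 1.6 kcal/mol barrier in free energy (low modes after Grimme, 1 M) above the reactant at its lowest located minimum at ωB97M-V/def2-TZVP//B3LYP-D3(BJ)/def2-SVP in the gas phase.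

All of these counts start from the reactant at its lowest located minimum. The path itself has a minimum at its reactant end, and that minimum is a starting point of its own. From it the calculation places a 1.1 kcal/mol barrier in electronic energy above the minimum at the reactant end of the path at ωB97M-V/def2-TZVP//B3LYP-D3(BJ)/def2-SVP in the gas phase.

The path ends at the ring. The closure has a reaction energy of -73.3 kcal/mol in electronic energy between the minima at the two ends of the path at ωB97M-V/def2-TZVP//B3LYP-D3(BJ)/def2-SVP in the gas phase. The step shows a reaction energy of -64.9 kcal/mol in electronic energy between the minima at the two ends of the path at B3LYP-D3(BJ)/def2-SVP in the gas phase.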